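`c1(cccc(Cl)c1Cl)N1CCN(C/C([C:5]([O-:2])=O)=C\c2ccccc2)CC1.[Br:7][CH2:4]C=C`

The bonds at issue are O2-C4 and C4-Br7, and the step as drawn is `c1(cccc(Cl)c1Cl)N1CCN(C/C([C:5]([O-:2])=O)=C\c2ccccc2)CC1.[Br:7][CH2:4]C=C>>c1(/C=C(/[C:5]([O:2][CH2:4]C=C)=O)CN2CCN(CC2)c2c(c(ccc2)Cl)Cl)ccccc1.[Br-:7]`. O2-C4 forms and C4-Br7 breaks. The drawing shows a displacement of halide from an alkyl halide by a carboxylate.

A sceptic asks what sits on these atoms. In the substrate, O2 is one of the two oxygens on C5, and it carries the formal negative charge as drawn. C5 is bonded to an alkene carbon. That alkene carbon bears a methylene group attached to a nitrogen of a piperazine ring, and the other nitrogen of the ring carries a dichlorophenyl group. The other alkene carbon carries a phenyl group. In the allyl bromide, C4 is a methylene carbon that bears Br7 and a vinyl group.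

A drawing gives no numbers, so what has to be known? How long are O2-C4 and C4-Br7 at the transition state? How much bonding does each carry there? What angle do O2, C4 and Br7 make? Which partner gives up charge? How high does the barrier lie?

Take the two drawn sides for scale: the allyl bromide has C4-Br7 of length 1.98 Å at the reactant end of the path, and the product has O2-C4 at 1.45 Å at the product end. Now the saddle point. The computed structure shows O2-C4 of length 2.07 Å and C4-Br7 at 2.46 Å at the saddle point.

How much bonding do those lengths carry? Here GFN2-xTB provided the Wiberg bond orders and the charges. The two reacting bonds appear as O2-C4 with a bond order of 0.29 in the transition state and C4-Br7 with a bond order of 0.48. O2 is bonded to C5 as well. What of that bond? The same structure has C5-O2 with a bond order of 1.40.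

What angle do the three reacting atoms make? The geometry has O2-C4-Br7 at 167° at the saddle point.

In the product Br7 is a bromide ion, and the negative charge of the substrate has gone over to it. Which partner gives up charge at the transition state, then? In the calculation, the substrate has given up charge at the transition state, and the allyl bromide has taken up charge at the transition state.

The height of the step is the remaining question. For the energy, the zero is the partners' complex, with gas-phase electronic energy, unless said otherwise. The origin of coordinates and energies is a neural network potential named OrbMol v2. How high is this step, then? The computation finds a barrier that comes to 14.8 kcal/mol. The path started from one initial conformer. The potential was trained to match ωB97M-V/def2-TZVPD.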